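A: Start from the drawing, `Clc1cccc([C@H:4]([O:1][CH:7]=[CH2:5])[CH:6]=[CH2:3])c1`. C4 carries the chlorophenyl ring, the oxygen O1 and the vinyl group made of C6 and C3. O1 is bonded on its other side to C7, which is doubly bonded to the methylene end C5.

B: Which bonds have to change to reach `Clc1cccc(/[CH:4]=[CH:6]/[CH2:3][CH2:5][CH:7]=[O:1])c1`?

A: C5-C3 forms and O1-C4 breaks. C7-O1 rises to a double bond, and C4-C6 rises to a double bond next to the ring. C5-C7 drops to a single bond, and C6-C3 drops to a single bond. At the saddle point the reacting atoms form a ring of six atoms, a chair.

B: What would one say about the height of the climb from the structures alone?

A: The forecaster reasoned that C4 would take on some positive character as its bond to oxygen opens. It thought that the aryl ring should stabilise this and so lower the barrier. The chlorine was expected to damp that help slightly. For the reaction energy, the forecaster argued that making a carbonyl group should pay well. It reasoned that the new alkene, conjugated with the ring, should add to the driving force.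

B: Then fix the convention.

A: Here energies are given in electronic energy at ωB97M-V/def2-TZVP//B3LYP-D3(BJ)/def2-SVP in the gas phase, unless something else is named, and a barrier is counted from the reactant at its lowest located minimum. The saddle point stands at a barrier of 30.6 kcal/mol in electronic energy above the reactant at its lowest located minimum at ωB97M-V/def2-TZVP//B3LYP-D3(BJ)/def2-SVP in the gas phase.

B: And the verdict on that height?

A: The blind forecast of 25.0 kcal/mol for the barrier in electronic energy above the reactant at its lowest located minimum at ωB97M-V/def2-TZVP//B3LYP-D3(BJ)/def2-SVP in the gas phase came out 5.6 kcal/mol too low.

B: The two sides of the reaction?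

A: As for the energy balance, the blind forecast of -22.0 kcal/mol for the reaction energy in electronic energy between the separate, relaxed molecules of the two sides at ωB97M-V/def2-TZVP//B3LYP-D3(BJ)/def2-SVP in the gas phase came out 2.5 kcal/mol too low.

B: Now go through the other kinds of energy.

A: With vibrations at rest counted, going from electronic energy to electronic energy with zero-point energy at B3LYP-D3(BJ)/def2-SVP in the gas phase lowers the barrier, counted from the reactant at its lowest located minimum, by 1.4 kcal/mol. Next, going from electronic energy to enthalpy at B3LYP-D3(BJ)/def2-SVP in the gas phase lowers the barrier, counted from the reactant at its lowest located minimum, by 1.8 kcal/mol. The harmonic treatment then yields a barrier of 29.8 kcal/mol in free energy (harmonic, 1 atm) above the reactant at its lowest located minimum at ωB97M-V/def2-TZVP//B3LYP-D3(BJ)/def2-SVP in the gas phase.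

B: What about the soft vibrations?

A: Treating them differently leaves a barrier of 29.6 kcal/mol in free energy (low modes after Grimme, 1 atm) above the reactant at its lowest located minimum at ωB97M-V/def2-TZVP//B3LYP-D3(BJ)/def2-SVP in the gas phase.

B: And the standard state?

A: For a dissolved species the standard state of a free energy is a fixed reference concentration of one mole per litre in place of a reference pressure. With that reference the step has a barrier of 29.8 kcal/mol in free energy (harmonic, 1 M) above the reactant at its lowest located minimum at ωB97M-V/def2-TZVP//B3LYP-D3(BJ)/def2-SVP in the gas phase.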